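`CC[C:4](C)=[N+:8]=[N-:1].[CH2:2]=[CH2:6]>>CC[C@:4]1(C)[N:8]=[N:1][CH2:6][CH2:2]1`

`C[C:4](c1ccccc1)=[N+:8]=[N-:1].[CH2:2]=[CH2:6]>>C[C@:4]1(c2ccccc2)[N:8]=[N:1][CH2:6][CH2:2]1`

The two reactions shown share their class: either one, taken from left to right as drawn, is a 1,3-dipolar cycloaddition of a diazo compound to an alkene.

The single change between the two structures is one group on C4: the ethyl member has an ethyl group there, the phenyl member a phenyl group. On the left-hand side of each reaction stand two molecules. One is a diazo compound, in which C4 carries a methyl group and the changed group and is doubly bonded to N8, with N8 doubly bonded to N1; N8 bears a formal positive charge and N1 a formal negative one. The other is ethene, its carbons C2 and C6 joined by a double bond. On the right-hand side of each stands one molecule with a ring of five atoms: C4, N8, N1, C6 and C2. Two bonds are new there, C4-C2 and N1-C6. C4-N8 drops to a single bond, C2-C6 drops to a single bond, and the formal charges on N8 and N1 are gone. In both members the changed group stands directly on C4, an atom whose bonds change: on the left-hand side on the doubly bonded carbon, on the right-hand side on the ring carbon bonded to N8 and C2.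

Structures are not part of the comparison: reactants and products are the gas-phase ones in both media; lower means further towards the negative; at 1.0 kcal/mol or less apart, two reaction energies are too close to call; either member's reaction energy is a difference between the separate, relaxed molecules of the two sides: right-hand side less left-hand side; the reaction energies compared are electronic ones, from the single level B3LYP-D3(BJ)/def2-SVP.

In the gas phase, -38.2 kcal/mol is computed as the reaction energy of the ethyl member, -31.1 kcal/mol as that of the phenyl member, so that the ethyl member lies 7.1 kcal/mol lower.

The ethyl member has a reaction energy of -39.2 kcal/mol in a conductor-like polarizable continuum model of toluene, the phenyl member one of -31.9 kcal/mol: the ethyl member is lower in reaction energy by 7.3 kcal/mol.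

The phenyl member's reaction energy less the ethyl member's equals the energy of an exchange on paper, in which the phenyl member's reaction runs forwards and the ethyl member's backwards.

The step from the gas phase to the conductor-like model of toluene changes the reaction energy of the ethyl member by -1.0 kcal/mol and that of the phenyl member by -0.8 kcal/mol; with its sign, the difference is +7.1 kcal/mol before and +7.3 kcal/mol after the change, 0.2 kcal/mol apart.

In this class, where 132 pairs of 150 reactions are counted, 0.3 kcal/mol is the median size of a difference's change, 0.9 kcal/mol that of a reaction energy's shift; in eight pairs out of ten the change is 0.7 kcal/mol or less; a lower member is named in the gas phase in 92 pairs; in the conductor-like model of toluene that member stays lower in 88, gives way in none, and the call is too close in 4; that count includes this pair.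

If a further pair from the class is to be judged, the difference in the gas phase serves as the estimate in the conductor-like model of toluene, to within 0.7 kcal/mol eight times out of ten; of the 92 ranked pairs the ranking survives in 88; the 0.3 kcal/mol of a difference compares with 0.9 kcal/mol for a reaction energy on its own: at least double; whether the continuum model is right in itself, these counts do not say.

This pair's own difference changes by 0.2 kcal/mol between the two settings, within the rule's 0.7 kcal/mol; the ranking is the same both times: the ethyl member lies lower in the gas phase and in the conductor-like model of toluene.

How often such an estimate holds was counted on some computed cases of the class; for further cases it may hold less often.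

With the geometries unchanged, a better level, ωB97M-V/def2-TZVP, gives gas-phase reaction energies of -44.5 kcal/mol for the ethyl member and -38.3 kcal/mol for the phenyl member.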